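`C[B:4](C)[C@@H:8]1[CH:7]=[CH:3][CH:2]=[C:6]1C(F)F>>C[B:4](C)[C@H:7]1[CH:8]=[C:6](C(F)F)[CH:2]=[CH:3]1`

`C[B:4](C)[C@H:8]1[CH:7]=[CH:3][CH:2]=[C:6]1C1CC1>>C[B:4](C)[C@@H:7]1[CH:8]=[C:6](C2CC2)[CH:2]=[CH:3]1`

Each of the two reactions drawn here, read from left to right, is a [1,5]-sigmatropic shift of a boryl group around a cyclopentadiene ring.

The single change between the two structures is the group on C6: the difluoromethyl member carries a difluoromethyl group there, the cyclopropyl member a cyclopropyl group. Each reactant is a cyclopentadiene, a ring of five carbons bearing a dimethylboryl group. The boron atom B4 is bonded to C8, the ring carbon between C7 and C6, and the ring double bonds are C7-C3 and C2-C6. In both members the bond B4-C8 breaks and the bond B4-C7 forms. The boryl group thereby passes from C8 to its ring neighbour C7. In the ring, C7-C3 drops to a single bond, C3-C2 rises to a double bond, C2-C6 drops to a single bond and C8-C6 rises to a double bond. The varied group stands on C6, an atom that forms and breaks no bond to boron; C6 is bonded directly to C8, the carbon that parts with boron, and C8 lies between C6 and C7. Each product is again a cyclopentadiene, isomeric with its reactant: the boryl group stands on C7, which also carries one hydrogen, the ring double bonds are C8-C6 and C3-C2, and the varied group remains on C6.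

Both members' barriers are counted from the reactant at its lowest located minimum; both kinds of energy are asked on one set of geometries, optimised at B3LYP-D3(BJ)/def2-SVP, with the harmonic frequencies from there; at 1.0 kcal/mol or less a gap counts as too close to call; the level B3LYP-D3(BJ)/def2-SVP and the gas phase hold for every barrier here; the free energies are for 298.15 K, each molecule taken as an ideal gas at 1 atm.

The difluoromethyl member's barrier stands at 7.1 kcal/mol and the cyclopropyl member's at 3.6 kcal/mol in electronic energy; the gap is 3.5 kcal/mol, and the lower barrier is the cyclopropyl member's.

In free energy, the difluoromethyl member has a barrier of 7.7 kcal/mol and the cyclopropyl member one of 4.2 kcal/mol: the two lie 3.5 kcal/mol apart, and the cyclopropyl member has the lower barrier.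

With the change of the kind of energy the difluoromethyl member's barrier moves by +0.6 kcal/mol and the cyclopropyl member's by +0.6 kcal/mol: taken as the cyclopropyl member's barrier less the difluoromethyl member's, the gap is -3.5 kcal/mol before the change and after, no move to the tenth.

Across 71 counted pairs of 53 reactions in this class, barriers move by 0.6 kcal/mol in the median, gaps by 0.3 kcal/mol, each taken without its sign; in eight of ten pairs the gap moves by 0.7 kcal/mol at most; counted over the 45 pairs whose gap is called in electronic energy: the same order in free energy in 36, the other order in none, too close to call in 9; this pair is among those counted.

Turning to a further pair of the class, the gap in electronic energy stands for the gap in free energy, give or take 0.7 kcal/mol in eight cases of ten; a single barrier is another matter: its median move, 0.6 kcal/mol, is at least twice the gap's, 0.3 kcal/mol; these numbers are on the change of the kind of energy alone, not on how true the harmonic treatment is.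

With 0.0 kcal/mol, the move of this pair's gap lies within the 0.7 kcal/mol that eight of ten keep; the cyclopropyl member has the lower barrier in electronic energy and in free energy alike: the order holds.

How often such an estimate holds was counted on some computed cases of the class; for further cases it may hold less often.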